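`C[Si](C)(C)C/[C:6]([CH-:2][N+:7]#[C:8]C)=[N:1]\C`

Which of C8-N1, C2-C6, C8-N7 and C6-N1 have to be made, and which broken, in `C[Si](C)(C)C/[C:6]([CH-:2][N+:7]#[C:8]C)=[N:1]\C>>C[Si](C)(C)C[c:6]1[cH:2][n:7][c:8](C)[n:1]1C`?

As drawn, from left to right, this step is a ring closure of a C-imidoyl nitrile ylide to an imidazole.

What does the reactant hold at its reacting atoms? They form an open chain that runs N1, C6, C2, N7, C8. N1 carries a methyl group and is joined to C6 by a double bond. C6 carries a trimethylsilylmethyl group, attached through its methylene end. C2 carries one hydrogen and the formal negative charge. N7 carries the formal positive charge and is joined to C8 by a triple bond. C8 carries a methyl group as well.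

Which bonds change, and how? The two ends of the chain, N1 and C8, are the atoms that meet, and C8-N1 forms. It is the one new bond, and none breaks outright. The other three bonds stay in place and change their order, as the product reads when written with localised bonds. C2-C6, a single bond in the reactant, rises to a double bond. C6-N1 drops to a single bond. C8-N7, a triple bond in the reactant, drops to a double bond. The trimethylsilylmethyl group and both methyl groups stay as drawn.

What is new in the product? C8-N1 closes a five-membered ring of C6, C2, N7, C8 and N1. The formal charges on C2 and N7 are gone. N1 is now bonded to three carbons, and N7 to two.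

On geometries from B3LYP-D3(BJ)/def2-SVP throughout: electronic energies in the gas phase, with barriers from the reactant at its lowest located minimum.

This step's barrier is 2.8 kcal/mol at B3LYP-D3(BJ)/def2-SVP and 3.5 kcal/mol at B3LYP-D3(BJ)/def2-TZVP: it moves by +0.7 kcal/mol.

Eight of ten of the 42 steps of its class computed alike show a move between -0.1 kcal/mol and +0.7 kcal/mol, with a median of +0.4 kcal/mol: this step lies at the upper edge of that span.

The class's median move, +0.4 kcal/mol, is small: what counts on a next step of this class computed alike is the allowance: the barrier at B3LYP-D3(BJ)/def2-SVP with the median added came within 0.5 kcal/mol of the barrier at B3LYP-D3(BJ)/def2-TZVP in eight of ten or more of these steps.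

For this step the sum is 3.2 kcal/mol and the barrier at B3LYP-D3(BJ)/def2-TZVP 3.5 kcal/mol: 0.3 kcal/mol apart, within the allowance; taken as it is, the barrier at B3LYP-D3(BJ)/def2-SVP misses that at B3LYP-D3(BJ)/def2-TZVP by 0.7 kcal/mol; this step is one of the 42 steps counted.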